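Take the reaction as you see it drawn: `C[C:4]#[N+:5][N-:6][C:8](c1cccc(C#N)c1)=[O:3]>>C[c:4]1[n:5][n:6][c:8](-c2cccc(C#N)c2)[o:3]1`. What sits at the atoms that will react? C4 carries a methyl group and has a triple bond to N5. C8 carries a benzene ring, has a double bond to O3, and is joined to N6. That benzene ring has a cyano group meta to the ring carbon bonded to C8. As drawn, from left to right, this step is a ring closure of an N-acyl nitrile imine to a 1,3,4-oxadiazole.

Now walk along the reactant from the methyl end, and you meet five atoms in an open chain: C4 is linked to N5, N5 to N6, N6 to C8, and C8 to O3. Where do the formal charges stand? N5 bears the plus and N6 the minus, on neighbouring atoms in the middle of the chain, and the two ends of that chain are C4 and O3. Which bond has to form, then? C4-O3 forms, and it is the one new link between atoms that are unconnected in the reactant. Does anything break? As drawn, nothing in the chain comes apart: the other three changes are changes of order. C4-N5 drops from a triple to a double bond. C8-O3 drops to a single bond. N6-C8 rises to a double bond.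

What is new in the product? You now have a five-membered ring of one oxygen, two nitrogens and two carbons, with no formal charge left on it. O3 now bears two ring carbons, C4 keeps its methyl group and C8 its benzene ring. And the cyano group? It is drawn unchanged on both sides.

Both barriers are electronic energies in the gas phase, counted from the reactant at its lowest located minimum, on geometries from B3LYP-D3(BJ)/def2-SVP. From B3LYP-D3(BJ)/def2-SVP to ωB97M-V/def2-TZVP this step's barrier goes from 7.3 kcal/mol to 5.3 kcal/mol: by -2.0 kcal/mol. Of its class 97 steps are computed alike: for them that move has a median of -1.6 kcal/mol, and eight of ten lie between -2.3 kcal/mol and -1.4 kcal/mol: this step lies inside that span. What to allow for on a next step of this class computed alike: 0.7 kcal/mol around the barrier at B3LYP-D3(BJ)/def2-SVP with the class's median added, as in eight of ten or more of these steps. This step's own sum, 5.7 kcal/mol, misses its barrier at ωB97M-V/def2-TZVP by 0.4 kcal/mol: within the allowance; without the median added the miss is 2.0 kcal/mol; this step is one of the 97 steps counted.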